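`FC(F)(F)C(F)(F)[CH:5]=[CH2:10].Fc1cc(F)cc([C:6](=[O:9])[O:8][OH:4])c1`

The double bond of the alkene joins C5 and C10: C5 bears a perfluoroethyl group, and C10 is a bare methylene end. In the peracid, O4 carries H4 and is bonded to O8. O8 is bonded to the carbonyl carbon C6, O9 is the carbonyl oxygen, and C6 stands on a benzene ring with two fluorine substituents. The step as drawn is `FC(F)(F)C(F)(F)[CH:5]=[CH2:10].Fc1cc(F)cc([C:6](=[O:9])[O:8][OH:4])c1>>FC(F)(F)C(F)(F)[C@@H:5]1[CH2:10][O:4]1.Fc1cc(F)cc([C:6]([OH:9])=[O:8])c1`. The step drawn here, read from left to right, is an epoxidation of an alkene by a peracid (the Prilezhaev reaction). On the product side, C10-O4 and C5-O4 are new bonds, H4-O9 forms, and O4-H4 and O4-O8 break.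

From these structures one would expect the perfluoroethyl group to drain electron density from the double bond. The forecaster reasoned that the peracid would act as the electrophilic oxygen donor, so the barrier should stand above that of an unactivated alkene. The methylene end was expected to offer no stabilization of a developing partial positive charge. The two ring fluorines were expected to make the peroxide oxygen more electrophilic and the leaving carboxylate better, which should lower the barrier somewhat. The forecaster concluded that the net barrier should stay above that of a simple peracid with ethylene. For the reaction energy, the forecaster reasoned that a weak oxygen-oxygen bond and a carbon-carbon pi bond would be exchanged for two carbon-oxygen sigma bonds and a strong acid group. The forecaster expected the step to release energy, and it thought the ring fluorines should reduce that release.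

Energies are given in electronic energy at ωB97M-V/def2-TZVP//B3LYP-D3(BJ)/def2-SVP in the gas phase, unless something else is named, and a barrier is counted from the separated molecules. The calculation finds a barrier in electronic energy above the separated molecules at ωB97M-V/def2-TZVP//B3LYP-D3(BJ)/def2-SVP in the gas phase that comes to 28.1 kcal/mol. The blind forecast of 19.0 kcal/mol for the barrier in electronic energy above the separated molecules at ωB97M-V/def2-TZVP//B3LYP-D3(BJ)/def2-SVP in the gas phase lies 9.1 kcal/mol under the calculated value.

Zero-point energy enters next, with a barrier in electronic energy with zero-point energy above the separated molecules at ωB97M-V/def2-TZVP//B3LYP-D3(BJ)/def2-SVP in the gas phase that comes to 27.5 kcal/mol. Going from electronic energy to electronic energy with zero-point energy at B3LYP-D3(BJ)/def2-SVP in the gas phase moves the barrier, counted from the separated molecules, by 0.6 kcal/mol, which counts as about the same. The enthalpy stands at a barrier in enthalpy above the separated molecules at ωB97M-V/def2-TZVP//B3LYP-D3(BJ)/def2-SVP in the gas phase that comes to 27.4 kcal/mol. Going from electronic energy to enthalpy at B3LYP-D3(BJ)/def2-SVP in the gas phase moves the barrier, counted from the separated molecules, by 0.7 kcal/mol, which counts as about the same. The free energy brings a barrier in free energy (harmonic, 1 atm) above the separated molecules at ωB97M-V/def2-TZVP//B3LYP-D3(BJ)/def2-SVP in the gas phase that comes to 39.5 kcal/mol. Going from electronic energy to free energy (harmonic, 1 atm) at B3LYP-D3(BJ)/def2-SVP in the gas phase raises the barrier, counted from the separated molecules, by 11.4 kcal/mol.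

The treatment of low modes after Grimme places the entropy of each vibration between that of a harmonic oscillator and that of a free rotor, the closer to the rotor the softer the vibration, while zero-point energy and enthalpy stay harmonic. This treatment yields a barrier in free energy (low modes after Grimme, 1 atm) above the separated molecules at ωB97M-V/def2-TZVP//B3LYP-D3(BJ)/def2-SVP in the gas phase that comes to 41.4 kcal/mol. A change of standard state gives a barrier in free energy (harmonic, 1 M) above the separated molecules at ωB97M-V/def2-TZVP//B3LYP-D3(BJ)/def2-SVP in the gas phase that comes to 37.6 kcal/mol. The same standard state with the Grimme treatment gives a barrier in free energy (low modes after Grimme, 1 M) above the separated molecules at ωB97M-V/def2-TZVP//B3LYP-D3(BJ)/def2-SVP in the gas phase that comes to 39.5 kcal/mol.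

The path closes with a reaction energy in electronic energy between the minima at the two ends of the path at ωB97M-V/def2-TZVP//B3LYP-D3(BJ)/def2-SVP in the gas phase that comes to -55.9 kcal/mol. The geometry method has a reaction energy in electronic energy between the minima at the two ends of the path at B3LYP-D3(BJ)/def2-SVP in the gas phase that comes to -56.7 kcal/mol. The step also has a reaction energy in electronic energy between the separate, relaxed molecules of the two sides at ωB97M-V/def2-TZVP//B3LYP-D3(BJ)/def2-SVP in the gas phase that comes to -48.8 kcal/mol. The blind forecast of -48.0 kcal/mol for the reaction energy in electronic energy between the separate, relaxed molecules of the two sides at ωB97M-V/def2-TZVP//B3LYP-D3(BJ)/def2-SVP in the gas phase lies 0.8 kcal/mol over the calculated value and counts as a hit.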